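`N#CC[N:6]=[N+:8]=[N-:3].C[C:1](CO)=[CH2:2]`

Both reactions start from the same azide, `N#CC[N:6]=[N+:8]=[N-:3]`, and both join it to a terminal alkene through the same atoms. The azide contributes N6, N8 and N3, the alkene contributes C1 and C2, and these five atoms make up the ring of the product. Two bonds form: N6-C2 at the methylene end of the alkene and N3-C1 at its substituted end. In the same step C2-C1 drops to a single bond, as does N6-N8. The formal charges drawn on N8 and N3 of the azide disappear in the neutral ring.

C1 carries a methyl group in both alkenes, and its second group is the one that varies: hydroxymethyl in `[CH2:2]=[C:1](C)CO`, methyl in `[CH2:2]=[C:1](C)C`. The varied group stands on an atom that gains a bond, and C2 is that atom's neighbour. The hydroxymethyl product is `C[C@]1(CO)CN(CC#N)N=N1`, and the methyl product is `CC1(C)CN(CC#N)N=N1`.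

What does this exchange do to the barrier? Does it show up at N3-C1, the bond on the altered carbon, or at N6-C2, the bond on the neighbouring methylene carbon? How do the charges at the reacting atoms compare, and where does each step end?

Throughout, energies are given in electronic energy at ωB97M-V/def2-TZVP//B3LYP-D3(BJ)/def2-SVP in the gas phase, unless something else is named, and a barrier is counted from the separated molecules. In the calculation, the barrier in electronic energy above the separated molecules at ωB97M-V/def2-TZVP//B3LYP-D3(BJ)/def2-SVP in the gas phase of the hydroxymethyl member lies 1.1 kcal/mol below that of the methyl member. The hydroxymethyl member has a barrier for the hydroxymethyl member of 18.4 kcal/mol in electronic energy above the separated molecules at ωB97M-V/def2-TZVP//B3LYP-D3(BJ)/def2-SVP in the gas phase. The methyl member has a barrier for the methyl member of 19.4 kcal/mol in electronic energy above the separated molecules at ωB97M-V/def2-TZVP//B3LYP-D3(BJ)/def2-SVP in the gas phase.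

For the transition states, bond orders are Wiberg bond orders in the IAO basis and charges are IAO charges, at B3LYP-D3(BJ)/def2-SVP. In the optimised structures, the transition state is early in both members. The bond on the altered carbon is the one to examine next. At N3-C1, N3-C1 at the transition state of the hydroxymethyl member, 2.22 Å, is longer than that bond at the transition state of the methyl member, 2.18 Å. Attention then passes to the bond on the methylene carbon: the two members are about the same in the N6-C2 distance, the charge on N6 and the charge on C2, all at the transition state. Within the hydroxymethyl member, N6-C2 at the transition state of the hydroxymethyl member, 2.18 Å, is shorter than N3-C1, 2.22 Å; within the methyl member, N6-C2 at the transition state of the methyl member, 2.19 Å, and N3-C1, 2.18 Å, are about the same.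

The two ends of the altered bond remain. At its carbon end, the charge on C1 at the transition state of the methyl member, 0.04 e, is more positive than that at the transition state of the hydroxymethyl member, 0.01 e. At its nitrogen end, the hydroxymethyl member shows N3 with a charge of -0.17 e at the transition state of the hydroxymethyl member, and the methyl member shows N3 with a charge of -0.15 e at the transition state of the methyl member.

For the step as a whole, the reaction energy in electronic energy between the separate, relaxed molecules of the two sides at ωB97M-V/def2-TZVP//B3LYP-D3(BJ)/def2-SVP in the gas phase for the hydroxymethyl member, -36.6 kcal/mol, is lower than that for the methyl member, -35.1 kcal/mol. The barriers can also be set side by side once more: the barrier in electronic energy above the separated molecules at B3LYP-D3(BJ)/def2-SVP in the gas phase for the hydroxymethyl member, 10.8 kcal/mol, is lower than that for the methyl member, 13.2 kcal/mol.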